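Let us take stock of what the forecaster could see. It had the drawn structures, the list of bonds that change, the method and the medium. It had no number from any calculation. You are in the same position for the next few minutes, so look at the reaction with me: `C=[C:4]=[CH:8][CH2:6][O:3][CH3:9]>>C=[CH:4][CH:8]=[CH2:6].[O:3]=[CH2:9]`.

What is on the reactant side? One molecule, `C=[C:4]=[CH:8][CH2:6][O:3][CH3:9]`, an allene whose end carbon C8 carries the methylene C6, which is bonded to the ether oxygen O3, which in turn carries the methyl carbon C9. What is on the product side? Two molecules, `C=[CH:4][CH:8]=[CH2:6]` and `[CH2:9]=[O:3]`. Set the two pictures side by side. C4-H9 forms. C9-H9 breaks. C6-O3 breaks. How many atoms take part? Count them round: C4, C8, C6, O3, C9, H9. That makes a ring of six atoms at the saddle point.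

Now the forecast. The forecaster pictured six electrons shifting around that ring in one motion. It reasoned that the central allene carbon should take up a hydrogen readily, because a cumulated double bond would be turned into part of a conjugated diene. The forecaster argued that the oxygen of a methyl ether should be a reluctant leaving group, so that the cleavage would have to be paid for by the carbonyl group growing at C9. It thought that a hydrogen on a plain methyl carbon would keep the barrier up. For the geometry the forecaster expected the new bond to hydrogen to be still long. It held that the carbon-oxygen bond would be the weakest link and should be stretched but unbroken. The forecaster concluded that the bond orders would lie between those of the two sides, so that the transition state should be central.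

What does the calculation give for the geometry? The saddle point shows C4-H9 at 1.38 Å and C9-H9 at 1.34 Å and C6-O3 at 1.87 Å at the transition state. Before you read bond orders, one convention: by bond order is meant the Wiberg bond order in the IAO basis, by charge the IAO charge, at B3LYP-D3(BJ)/def2-SVP on the data set's geometries. On how far each of the three bonds has come: C4-H9 has made 45% of its change in bond order at the transition state, C9-H9 has made 47% of its change in bond order, and C6-O3 has made 50% of its change in bond order. For the ring as a whole the calculation gives a synchronicity of 0.98 at the transition state.

How high is the saddle point? A word on the energies comes next: barriers are counted from the reactant as the data set optimised it on its own; unless something else is named they are given in electronic energy, in the gas phase, at B3LYP-D3/TZVP. The energies are the RGD1 data set's own, at B3LYP-D3/TZVP; the set assigned the saddle point to this reaction with a trained classifier and reports no path followed from it at a DFT level; bond orders and charges are ours, at B3LYP-D3(BJ)/def2-SVP on the data set's geometries. The calculation gives a barrier of 41.9 kcal/mol in electronic energy at B3LYP-D3/TZVP in the gas phase (above the reactant as the data set optimised it on its own). For the two sides it gives a reaction energy of -6.0 kcal/mol in electronic energy at B3LYP-D3/TZVP in the gas phase (between the molecules of the two sides, each as the data set optimised it on its own). And the way back? There the calculation gives a reverse barrier of 47.9 kcal/mol in electronic energy at B3LYP-D3/TZVP in the gas phase (above the separate products, each as the data set optimised it on its own).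

Now you can go through the guesses one at a time. On the barrier: the blind forecast of 45.0 kcal/mol for the barrier in electronic energy at B3LYP-D3/TZVP in the gas phase (above the reactant as the data set optimised it on its own) came out 3.1 kcal/mol too high. On the new bond to hydrogen: the blind forecast of 1.50 Å for C4-H9 at the transition state came out 0.12 Å too long, which counts as a hit. On the bond to oxygen: the forecast of 1.95 Å for C6-O3 came out 0.08 Å too long, which counts as a hit. On the look of the saddle point: the blind forecast that the transition state would be central holds: the saddle point is central.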